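I begin with what the forecaster had in front of it. It could see the structures and the bonds that change. It could see no number of the calculation. I take the same place and read the step as drawn: `c1ccoc1[C@@H]1N(N=C(c2cc([c:9](cc2)[O-:2])C)C1)c1ccccc1.[CH3:1][Br:7]>>c1ccc(N2[C@@H](c3occc3)CC(c3cc[c:9](c(c3)C)[O:2][CH3:1])=N2)cc1.[Br-:7]`

The substrate carries its negative charge on O2, and O2 sits on the ring carbon C9. The bromomethane is one methyl carbon, C1, bonded to Br7. O2-C1 forms. C1-Br7 breaks. Br7 leaves as bromide. That is what the drawing gives me, and I commit to it. In kind, the step is a substitution of halide by an aryloxide.

Now the forecaster's reasoning. The forecaster judged the methyl carbon open to attack. The forecaster assumed the ring methyl group beside O2 would hardly obstruct the oxygen. It expected only a slight electronic push from that group. The forecaster reasoned that the negative charge spread from O2 into the ring. It reasoned that the charge reached on into the carbon-nitrogen double bond. It thought this made the anion a weak nucleophile. It argued that such an anion would be much less reactive than a bare alkoxide. The forecaster reasoned that charge had to be drawn back onto O2. It concluded that this would cost energy. The forecaster guessed a value for the barrier from this reasoning. It expected C1-Br7 to be stretched at the transition state. It expected O2-C1 to be long there.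

I have the forecast. I go to the numbers.

The source of both geometries and energies is OrbMol v2, a neural network potential. Gas-phase electronic energy is meant, counted from the complex of both partners, unless noted.

Energy comes next. This step has an 11.8 kcal/mol barrier. The blind guess of 15.0 kcal/mol for the barrier lies 3.2 kcal/mol over the calculated value. A single initial conformer stands behind the barrier.

Then the geometry of the saddle point. I take the angle and commit to it: the structure has O2-C1-Br7 at 177° in the transition state.

Now the bonding. Wiberg bond orders and charges were computed with GFN2-xTB. The saddle point carries an O2-C1 bond order of 0.34 at the saddle, a C1-Br7 bond order of 0.57 and a C9-O2 bond order of 1.36.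

I turn to the lengths. The product has O2-C1 of length 1.43 Å at the end of the path. The saddle point has O2-C1 at 2.02 Å in the transition structure. The forecast of 2.00 Å for O2-C1 is 0.02 Å shorter than the calculated value.

One bond remains. The reactant side has a C1-Br7 separation of 1.96 Å in the path's first minimum. The saddle point has C1-Br7 measuring 2.35 Å at the transition state. The forecast of 2.35 Å for C1-Br7 is exactly the calculated value. The potential stands in for ωB97M-V with def2-TZVPD.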